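Which bonds form and which break? `[H]/N=[CH:1]/[N:13]=[N:9]\[CH:14]=O>>[H]/N=[CH:1]/[CH:14]=O.[N:9]#[N:13]` is the first reaction, and I go through it bond by bond. C14-C1 forms. C14-N9 breaks. C1-N13 breaks. N9-N13 rises to a triple bond. I commit to that list and turn to the molecule.

I read the chain from the imine end. A nitrogen with a hydrogen on it is double-bonded to C1. C1 is bonded to N13. N13 is double-bonded to N9, and these two make an azo unit. N9 is bonded to C14. C14 is a formyl carbon, with a double bond to oxygen. So the azo unit stands between an imine carbon and a formyl carbon.

Now I check atom by atom. C1 starts with the imine nitrogen, a hydrogen and N13 as neighbours. It ends with the imine nitrogen, the same hydrogen and C14. C14 starts with oxygen, a hydrogen and N9. It ends with oxygen, the same hydrogen and C1. Each carbon trades a nitrogen neighbour for a carbon neighbour. N9 and N13 end bonded to each other and to nothing else. The hydrogens sit on the imine nitrogen, on C1 and on C14, and each stays where it is. Two things stand at the end that were absent at the start: a two-carbon chain with an imine end and an aldehyde end, and molecular nitrogen made from N9 and N13. The reacting atoms are C1, N13, N9 and C14, and at the transition state they form a ring of four atoms.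

`C=[CH:4][O:6][C:2](O)(O)[OH:12]>>O[C:2](O)=[O:12].C=[C:4]=[O:6].[H][H]` is the second reaction, and I read it the same way. H12-H4 forms. C4-H4 breaks. C2-O6 breaks. O12-H12 breaks. C4-O6 rises to a double bond. C2-O12 rises to a double bond.

Now the molecule. C2 is a carbon with four oxygens on it, all on single bonds. O12 is one of them, and it carries H12, so it belongs to a hydroxyl group. Two further hydroxyl groups stand on C2. O6 is the fourth oxygen, and it joins C2 to C4. C4 carries H4 and has a double bond to a methylene carbon. So this is a vinyl group on oxygen, attached to a carbon with three hydroxyl groups.

Again I check atom by atom. C4 starts with the methylene carbon, H4 and O6 as neighbours. It ends with the methylene carbon and O6, with a double bond to each. O6 starts between C2 and C4 and ends on C4 alone. O12 starts between C2 and H12 and ends on C2 alone. C2 ends with three oxygens, and O12 is the one on the double bond. The hydrogens sit on the methylene carbon, on C4 and on the hydroxyl oxygens. H4 leaves C4, H12 leaves O12, and the two end bonded to each other. At the end stand carbonic acid around C2, ketene from the vinyl part with O6, and a hydrogen molecule. The reacting atoms are H12, H4, C4, O6, C2 and O12, and at the transition state they form a ring of six atoms.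

Now I compare the drawings. Both molecules are open chains, with no ring as drawn. In each reaction one bond forms: between two carbons in the first reaction, between two hydrogens in the second. Two bonds break in the first reaction and three in the second. The first reaction holds nitrogen and the second holds none. I lay the two drawings side by side, and in the second reaction a hydrogen is among the atoms whose bonds form or break, in the first reaction none is; both start from one molecule and end as more than one; the two are paired because their electronic barriers lie within 5.0 kcal/mol, their heavy atoms within three, they share no molecule and are not of one class.

Each barrier is counted from the minimum at the reactant end of the path; all stand at ωB97M-V/def2-TZVP on geometries from B3LYP-D3(BJ)/def2-SVP in the gas phase. Temperature 298.15 K; zero-point and thermal terms from a frequency calculation at B3LYP-D3(BJ)/def2-SVP. From electronic energy to free energy, the first reaction's barrier in kcal/mol reads 52.6 (electronic energy), 49.1 (zero-point energy added), 49.5 (enthalpy), 48.9 (free energy, harmonic, 1 atm), 48.8 (free energy, low modes after Grimme, 1 M). The second reaction's barrier in kcal/mol: electronic energy 56.9; with zero-point energy 50.6; enthalpy 50.9; free energy (harmonic, 1 atm) 49.2; free energy (low modes after Grimme, 1 M) 49.9. A move of the standard state from 1 atm to 1 M changes neither free-energy barrier: one species goes in and one saddle point comes out in each reaction. What is left of the last step once the standard state is set aside, -0.1 in the first reaction and +0.7 kcal/mol in the second, is the low modes' treatment after Grimme.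

In electronic energy the second reaction's barrier is the higher by 4.3 kcal/mol, in free energy (low modes after Grimme, 1 M) by 1.1 kcal/mol: the gap has shrunk by 3.2 kcal/mol. Zero-point energy changes the first reaction's barrier less the second's by +2.8, the step to enthalpy by +0.1, the step to free energy by +1.1 and the last step by -0.8 kcal/mol; a plus raises the first reaction's barrier against the second's. Of the four steps zero-point energy moves the gap most; among pairs of this kind (a hydrogen at the changing bonds in one reaction alone; both from one molecule to more than one) chosen as this one is, computed alike, in which one step leads at all, it is that step in 81 of every 100; zero-point energy and the last step pull against each other. Adding zero-point energy moves the second reaction's barrier by -6.3 and the first reaction's by -3.5 kcal/mol: the second reaction's step is the lower.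

In the second reaction as drawn, C4-H4 breaks at the vinyl carbon that carries O6. The drawings show three bonds to hydrogen at the start of the first reaction and six at the start of the second. Above 2,500 cm-1 the first reaction has three modes in the reactant and three at the saddle point, the second six and four; in both the first count equals the number of bonds to hydrogen atoms; in the second reaction two bonds to hydrogen break, C4-H4 and O12-H12, and two such modes are missing at the saddle point; in the first reaction none breaks and none is missing. The modes above 2,500 cm-1 move the first reaction's barrier by +0.1 and the second's by -10.1 kcal/mol: the second reaction's part is the lower; all other modes together move the first's by -3.6 and the second's by +3.8 kcal/mol. As in 82 of 100 pairs of this kind, the reaction with a hydrogen among the atoms whose bonds form or break has the lower zero-point step; this share is counted over all pairs of the kind, and asks only which zero-point step is the lower. The modes above 2,500 cm-1 are the stretches of the bonds to hydrogen; in the second reaction the two bonds to hydrogen that break have no such stretch at the saddle point, and these stretches' zero-point energy comes off the barrier; of the gap of 10.2 kcal/mol that the modes above 2,500 cm-1 put between the two zero-point steps, all other modes together close 7.4 kcal/mol again.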